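`C[B@H-:4](Cc1ccccc1)[N+:7](C)=[CH2:6]`

The bonds to make and break are H4-C6 and B4-H4, and both B4 and C6 are labelled in the reaction as drawn: `C[B@H-:4](Cc1ccccc1)[N+:7](C)=[CH2:6]>>C[B:4](Cc1ccccc1)[N:7](C)[CH3:6]`. The step drawn here, read from left to right, is a hydride shift from boron to carbon in the Lewis adduct of a borane and an imine. The step starts from the Lewis adduct of the borane and the imine, and the B-N bond stays; the saddle point and the path are computed here for that adduct alone, in the gas phase. The reactant `[CH2:6]=[N+:7](C)[B@H-:4](C)Cc1ccccc1` is one molecule with a formal charge on each of two neighbouring atoms. B4 carries the formal minus charge and four single bonds: to a methyl group, to a benzyl group, to H4 and to N7. N7 carries the formal plus charge; besides B4 it holds a methyl group and, through a double bond, C6. C6 is a methylene end with two hydrogens of its own, and H4 is the one hydrogen on B4. B4 and C6 are both bonded to N7, so the atom that gives up H4 and the atom that takes it are two bonds apart. B4-H4 breaks, H4-C6 forms, and C6-N7 drops to a single bond. The product `C[B:4](Cc1ccccc1)[N:7](C)[CH3:6]` is neutral: C6 is now a methyl group on N7, and B4 bears no hydrogen and three substituents. On geometries from B3LYP-D3(BJ)/def2-SVP throughout: electronic energies in the gas phase, with barriers from the reactant at its lowest located minimum. From B3LYP/def2-SVP to B3LYP-D3(BJ)/def2-SVP this step's barrier goes from 28.7 kcal/mol to 30.3 kcal/mol: by +1.6 kcal/mol. For that change the class's median is 0.0 kcal/mol over 108 steps computed alike; eight of ten lie between -0.5 kcal/mol and +0.6 kcal/mol; this step lies over the upper end of that span. In the median the class hardly moves, by 0.0 kcal/mol: what matters is the allowance; for a next step computed alike expect the barrier at B3LYP-D3(BJ)/def2-SVP within 0.6 kcal/mol of its barrier at B3LYP/def2-SVP plus the class's median: for eight of ten or more of the counted steps the allowance was enough. With no median added, this step's two barriers, 28.7 kcal/mol and 30.3 kcal/mol, are 1.6 kcal/mol apart; the sum with the median, 28.7 kcal/mol, is 1.6 kcal/mol off, outside the allowance. This step is itself among the 108 steps counted.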